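The forecaster saw only the drawn structures, the list of bonds that change, and the level and medium of the calculation, and it saw no energy, no length and no bond order. The reaction is `C[NH:4][C:5]#N.C/[CH:8]=[C:2](\C)N>>C[CH:8]([C:5]#N)[C:2](C)(N)[NH:4]C`. Partner A is `C[NH:4][C:5]#N`, which bears N4 and C5, and partner B is `C/[CH:8]=[C:2](\C)N`, which bears C2 and C8. As drawn, the N4-C5 bond breaks, the C5-C8 bond forms and the N4-C2 bond forms, so the cyano group ends on C8 and the methylamino group on C2. The reacting atoms form a ring of four atoms at the transition state.

The forecaster reasoned that the amino lone pair of partner B would push electron density onto C8 and make it the attacking carbon. It reasoned that C2 should then be ready to receive the departing nitrogen. Against this, the forecaster argued that N4-C5 would be strengthened by donation from N4 into the cyano group, and that it would have to stretch before the cyano group could leave. The forecaster judged that orbital overlap in the four-membered arrangement would be poor, and that the gas phase would offer no help toward a route through separated charges. The barrier was therefore expected to be high, though eased by the donation in partner B. For the geometry, the forecaster expected carbon-carbon bond formation to run ahead of the departure of nitrogen. It reasoned that C5-C8 should already be partly made while N4-C5 should be stretched from its resting value. Making and breaking were both expected to be in progress with neither complete, and the forecaster thought that the product would be somewhat more stable than the reactants. From this the forecaster concluded that the transition state would be central.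

The optimised saddle point has a single imaginary frequency of 334i cm-1. Its new carbon-carbon contact shows a C5-C8 distance of 1.59 Å at the transition state, to be set beside a C5-C8 distance of 1.47 Å at the product end of the path. The blind forecast of 2.05 Å for C5-C8 at the transition state is 0.46 Å longer than the calculated value. The bond that has to open starts from an N4-C5 distance of 1.33 Å at the reactant end of the path and reaches an N4-C5 distance of 1.54 Å at the transition state. For this second length, the forecast of 1.75 Å for N4-C5 is 0.21 Å longer than the calculated value. The remaining contact of the ring appears as an N4-C2 distance of 2.11 Å.

How far each bond has come is a question of bond orders, and by bond order is meant the Wiberg bond order in the IAO basis, by charge the IAO charge. In the calculation, C5-C8 stands at 78% of its change in bond order at the transition state, while N4-C2 stands at 38% of its change in bond order and N4-C5 stands at 36% of its change in bond order. The three forming and breaking bonds have made 51% of their change in bond order on average. On the position of the saddle point, the blind forecast that the transition state would be central holds: this is a central transition state.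

The energies remain, and what follows is electronic energy at B3LYP-D3(BJ)/def2-SVP in the gas phase wherever nothing else is named, with each barrier counted from the complex of the two partners. The path connects its two minima with a reaction energy of -8.4 kcal/mol in electronic energy between the minima at the two ends of the path at B3LYP-D3(BJ)/def2-SVP in the gas phase. The climb to the four-membered saddle point comes out as a 47.0 kcal/mol barrier in electronic energy above the complex of the two partners at B3LYP-D3(BJ)/def2-SVP in the gas phase. The blind forecast of 38.0 kcal/mol for the barrier in electronic energy above the complex of the two partners at B3LYP-D3(BJ)/def2-SVP in the gas phase lies 9.0 kcal/mol under the calculated value.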